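Question: for the shift of the acetyl group in `C=C=C(C)C(C)(C)C(C)=O` to give `C=C(C(C)=O)C(C)=C(C)C`, what did a forecast made from the structures alone say about the barrier and the transition state, and what does the calculation give?

The forecaster could see the two structures, the list of bonds that change, and the method and medium in which the answer was wanted. It could see no energy, no distance and no bond order. The labelled reaction is `C=[C:5]=[C:4](C)[C:3](C)(C)[C:6](C)=O>>C=[C:5]([C:6](C)=O)[C:4](C)=[C:3](C)C`. In the reactant the carbonyl carbon C6 is bonded to C3, a carbon that also bears two methyl groups and C4. C4 carries a methyl group and is doubly bonded to C5, the middle carbon of the allene. In the product C6 is bonded to C5. Between the two drawings C6-C3 breaks and C6-C5 forms. C5-C4 drops to a single bond, and C4-C3 rises to a double bond. The four reacting atoms C3, C4, C5 and C6 make up a ring of four atoms at the transition state.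

The forecaster reasoned that the acetyl group would migrate in one act, with C6 bridging C3 and C5 over C4. It thought that the carbonyl group could take up electron density from the allene as the old bond loosens, and that this should help the bridged arrangement. The forecaster argued that a shift of a carbon group through four centres should nonetheless be difficult, since the overlap at the bridging carbon would be poor. It reasoned that the geometry should keep C6 distant from both partners, and that the allene would have to twist. From this it expected its value for the barrier. The forecaster expected the product to lie below the reactant, and it thought that this should pull the structure slightly toward the reactant side. Both partial bonds should then be long, with the breaking one expected to be somewhat shorter than the forming one. The forecaster judged that breaking and making would be about equally advanced, so that the transition state should be central.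

Now the calculation, geometry before energy. The saddle point shows C6-C3 at 1.85 Å and C6-C5 at 1.79 Å at the transition state. For what follows, charges are IAO charges and bond orders are Wiberg bond orders in the IAO basis, at B3LYP-D3(BJ)/def2-SVP on the data set's geometries. The calculation gives C6-C3 with a bond order of 0.58 at the transition state and C6-C5 with a bond order of 0.58. The other two sides of the ring show C5-C4 with a bond order of 1.30 and C4-C3 with a bond order of 1.15. On how much of its change each migrating bond has made: C6-C3 stands at 38% of its change in bond order, and C6-C5 stands at 59% of its change in bond order. By this measure making runs ahead of breaking, whereas the forecaster had expected the two to be about equally advanced. For the pair, the two forming and breaking bonds have made 49% of their change in bond order on average. On the migrating carbon the calculation gives a charge of 0.34 e on C6.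

For the energies a convention is needed: barriers are counted from the reactant as the data set optimised it on its own; unless something else is named they are given in electronic energy, in the gas phase, at B3LYP-D3/TZVP. The RGD1 data set gives the energies, at B3LYP-D3/TZVP; ours, on the set's geometries, are the bond orders and charges, at B3LYP-D3(BJ)/def2-SVP; the set assigned the saddle point to this reaction with a trained classifier, and it reports no path followed from it at a DFT level. The data set lists this step in the opposite direction: the side told here as the reactant is the one that it lists as the product, and the barrier told here is counted from the data set's own energies of the saddle point and of that side. The calculation gives a barrier in electronic energy at B3LYP-D3/TZVP in the gas phase (above the reactant as the data set optimised it on its own) that comes to 60.5 kcal/mol. Between the two sides it gives a reaction energy of -11.3 kcal/mol in electronic energy at B3LYP-D3/TZVP in the gas phase (between the molecules of the two sides, each as the data set optimised it on its own). For the back reaction it gives a 71.8 kcal/mol reverse barrier in electronic energy at B3LYP-D3/TZVP in the gas phase (above the product as the data set optimised it on its own).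

The verdicts come item by item. On the barrier: the blind forecast of 37.0 kcal/mol for the barrier in electronic energy at B3LYP-D3/TZVP in the gas phase (above the reactant as the data set optimised it on its own) lies 23.5 kcal/mol under the calculated value. On the breaking bond: the blind forecast of 2.10 Å for C6-C3 at the transition state is 0.25 Å longer than the calculated value. On the forming bond: the forecast of 2.25 Å for C6-C5 is 0.46 Å longer than the calculated value. On the position of the transition state: the blind forecast that the transition state would be central holds: the transition state is central.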